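The step is drawn as `C=[CH:3][NH:2][C:9](=C)[O:1]O>>C=[CH:3][O:1]O.C=[C:9]=[NH:2]`. The reactant, `C=[CH:3][NH:2][C:9](=C)[O:1]O`, is an open chain with a nitrogen at its centre. N2 bears one hydrogen and two carbon neighbours, C3 and C9, and each of these is an alkene carbon. C3 is the inner carbon of a vinyl group: it carries one hydrogen and a double bond to a terminal methylene. C9 carries no hydrogen; it has a double bond to a methylene end of its own and, as its third neighbour, O1 of a hydroperoxy group, whose outer oxygen bears a hydrogen. As drawn, O1 stands two bonds away from N2 and three bonds away from C3. What is called its class here: steps of two public data sets, computed anew, whose bonds form, break and change in order between the same elements and in the same pattern as this one's.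

Four atoms carry the changes: O1, N2, C3 and C9. Two bonds break, N2-C3 and C9-O1, and one forms, C3-O1, while N2-C9 rises to a double bond. The carbon C3 thus parts from nitrogen and takes up O1, and O1 parts from C9. The hydrogen on N2, the outer oxygen with its hydrogen, and the two methylene ends stand outside the list of changing bonds. At the saddle point, C3, N2, C9 and O1 form a ring of four atoms. One molecule gives two: `C=[CH:3][O:1]O`, vinyl hydroperoxide, in which C3 now bears O1 in place of N2; and `C=[C:9]=[NH:2]`, a ketenimine, in which C9 has double bonds to N2 and to its methylene carbon, and N2 bears its hydrogen and no other substituent.

On geometries from B3LYP-D3(BJ)/def2-SVP throughout: electronic energies in the gas phase, with barriers from the minimum at the reactant end of the path. -2.8 kcal/mol: by so much this step's barrier moves from M06-2X/def2-TZVP, 87.0 kcal/mol, to ωB97M-V/def2-TZVP, 84.2 kcal/mol. Its class, 143 steps computed alike, has a median of -3.2 kcal/mol for that change, with eight of ten from -3.8 kcal/mol to -2.0 kcal/mol: this step lies inside that span. Add the class's median to a barrier at M06-2X/def2-TZVP: in eight of ten or more of these steps the sum lay within 1.2 kcal/mol of the barrier at ωB97M-V/def2-TZVP; on a next step of the class allow for as much. For this step too the sum came within the allowance: 83.8 kcal/mol, 0.4 kcal/mol from its barrier at ωB97M-V/def2-TZVP; with nothing added the two barriers lie 2.8 kcal/mol apart; this step is itself among the 143 steps counted.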